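`CC(C)[C:4](=O)[O:1]/[CH:3]=[CH:5]\[C:2](C)=[O:6]`

C4 carries an isopropyl group and a carbonyl oxygen, and it is bound to O1. O1 sits on the alkene carbon C3, and C3 is double-bonded to C5. C5 is joined to C2, which bears a methyl group and the carbonyl oxygen O6. The two ends of the step are drawn here: `CC(C)[C:4](=O)[O:1]/[CH:3]=[CH:5]\[C:2](C)=[O:6]>>CC(C)[C:4](=O)[O:6]/[C:2](C)=[CH:5]\[CH:3]=[O:1]`.

O6-C4 forms and O1-C4 breaks, so the acyl group moves from O1 to O6. C2-C5 rises to a double bond, as does C3-O1; O6-C2 drops to a single bond, as does C5-C3. The step drawn here, read from left to right, is a 1,5-shift of an acyl group between the two oxygens of an enol ester of a 1,3-dicarbonyl compound.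

How high is the saddle point between these two structures? Does its number change with the kind of energy? From which minimum does the count begin?

A convention comes before any number: energies are given in electronic energy at ωB97M-V/def2-TZVP//B3LYP-D3(BJ)/def2-SVP in the gas phase, unless something else is named, and a barrier is counted from the reactant at its lowest located minimum. For this saddle point, the calculation finds a 16.1 kcal/mol barrier in electronic energy above the reactant at its lowest located minimum at ωB97M-V/def2-TZVP//B3LYP-D3(BJ)/def2-SVP in the gas phase.

What happens once the bare electronic energy receives its corrections? The vibrational ground state comes in at this point, and the computed climb becomes a 15.6 kcal/mol barrier in electronic energy with zero-point energy above the reactant at its lowest located minimum at ωB97M-V/def2-TZVP//B3LYP-D3(BJ)/def2-SVP in the gas phase. Going from electronic energy to electronic energy with zero-point energy at B3LYP-D3(BJ)/def2-SVP in the gas phase moves the barrier, counted from the reactant at its lowest located minimum, by 0.5 kcal/mol, which counts as about the same.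

The enthalpy of activation is the enthalpy of the saddle point minus the enthalpy of the reactant. The next entry on the way is a 15.0 kcal/mol barrier in enthalpy above the reactant at its lowest located minimum at ωB97M-V/def2-TZVP//B3LYP-D3(BJ)/def2-SVP in the gas phase. Beside it stands this shift: going from electronic energy to enthalpy at B3LYP-D3(BJ)/def2-SVP in the gas phase lowers the barrier, counted from the reactant at its lowest located minimum, by 1.1 kcal/mol.

Next, the saddle point stands at a 17.4 kcal/mol barrier in free energy (harmonic, 1 atm) above the reactant at its lowest located minimum at ωB97M-V/def2-TZVP//B3LYP-D3(BJ)/def2-SVP in the gas phase. Its shift can be stated too: going from electronic energy to free energy (harmonic, 1 atm) at B3LYP-D3(BJ)/def2-SVP in the gas phase raises the barrier, counted from the reactant at its lowest located minimum, by 1.3 kcal/mol.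

What do the low modes change? Their separate treatment yields a 16.6 kcal/mol barrier in free energy (low modes after Grimme, 1 atm) above the reactant at its lowest located minimum at ωB97M-V/def2-TZVP//B3LYP-D3(BJ)/def2-SVP in the gas phase.

And the standard state? The two free energies now stand at a 17.4 kcal/mol barrier in free energy (harmonic, 1 M) above the reactant at its lowest located minimum at ωB97M-V/def2-TZVP//B3LYP-D3(BJ)/def2-SVP in the gas phase and a 16.6 kcal/mol barrier in free energy (low modes after Grimme, 1 M) above the reactant at its lowest located minimum at ωB97M-V/def2-TZVP//B3LYP-D3(BJ)/def2-SVP in the gas phase.

Only one molecule takes part here, so there are no partners to separate. The path nevertheless starts from a minimum of its own, and the saddle point carries a 14.2 kcal/mol barrier in electronic energy above the minimum at the reactant end of the path at ωB97M-V/def2-TZVP//B3LYP-D3(BJ)/def2-SVP in the gas phase.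

Where does the step lead? The computed step has a 0.3 kcal/mol reaction energy in electronic energy between the minima at the two ends of the path at ωB97M-V/def2-TZVP//B3LYP-D3(BJ)/def2-SVP in the gas phase. The same step shows a -0.3 kcal/mol reaction energy in electronic energy between the minima at the two ends of the path at B3LYP-D3(BJ)/def2-SVP in the gas phase.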